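The forecaster could see the two drawn structures, the list of bonds that change, and the method and medium that were to be used; it could see no energy, no length and no bond order. The reactant `CC1(C)C[CH:7](C)[C:5]1(O)[OH:2]` is a four-membered carbon ring. Its ring carbon C5 bears two hydroxyl groups, one of them made of O2 and H2. The neighbouring ring carbon C7 bears a methyl group, and the ring carbon on the other side of C5 bears two methyl groups. The product `CC(C)(C[CH2:7]C)[C:5](O)=[O:2]` is an open chain that carries a carboxylic acid group at C5. Setting the two drawings side by side, C7-C5 breaks, O2-H2 breaks and C7-H2 forms, while C5-O2 rises to a double bond. The four reacting atoms H2, O2, C5 and C7 make up a ring of four atoms at the saddle point.

From this the forecaster reasoned that a hydrogen bridging from oxygen to carbon inside so tight a ring should be costly. It thought that the cost should be eased by the opening of the small carbon ring, and that the new carbonyl group should pull the step toward the product. The forecaster argued that the methyl group on C7 would stabilise whatever character develops at that carbon as it accepts the hydrogen, which is probably mistaken, since a methyl group does not usually stabilise the carbanion character of a carbon that takes up a proton. Weighing these effects against each other as the forecaster saw them, one would expect a barrier that is large but softened by both helpers. For the geometry, the forecaster pictured C7-C5 as stretched but not severed, and it expected H2 to sit roughly in the middle of its transfer. The forecaster judged that the energy release would pull the saddle point toward the reactant, and that the heavy-atom rearrangement would demand progress, so that the transition state should be central.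

Now the geometry from the calculation. The saddle point shows C7-H2 at 1.53 Å and O2-H2 at 1.21 Å and C7-C5 at 2.07 Å at the transition state. To read how much bonding stands behind these lengths a convention is needed: charges are IAO charges and bond orders are Wiberg bond orders in the IAO basis, at B3LYP-D3(BJ)/def2-SVP on the data set's geometries. Among the four reacting atoms the calculation gives C7-H2 with a bond order of 0.25 at the transition state, O2-H2 with a bond order of 0.39 and C7-C5 with a bond order of 0.38. The carbon-oxygen bond appears as C5-O2 with a bond order of 1.14. On the two breaking bonds: the bond order of O2-H2 at the transition state, 0.39, and that of C7-C5, 0.38, are about the same. As shares of each bond's change: C7-H2 has made 27% of its change in bond order at the transition state, O2-H2 has made 55% of its change in bond order, and C7-C5 has made 60% of its change in bond order. On the new bond to hydrogen and the ring bond: C7-C5 is further along than C7-H2 at the transition state. On the two bonds of H2: at the transition state, C7-H2 is less advanced than O2-H2. For the whole set, on average the three forming and breaking bonds stand at 47% of their change in bond order at the transition state, and the calculation gives a synchronicity of 0.78 at the transition state. The charges at the two carbon atoms are a charge of -0.32 e on C7 at the transition state and a charge of 0.52 e on C5. The hydrogen and the oxygen carry a charge of 0.34 e on H2 and a charge of -0.61 e on O2.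

The question of height comes next, and it needs a convention as well: energies are given in electronic energy at B3LYP-D3/TZVP in the gas phase, unless something else is named, and a barrier is counted from the reactant as the data set optimised it on its own. The RGD1 data set gives the energies, at B3LYP-D3/TZVP; ours, on the set's geometries, are the bond orders and charges, at B3LYP-D3(BJ)/def2-SVP; the set assigned the saddle point to this reaction with a trained classifier, and it reports no path followed from it at a DFT level. For the ring opening the calculation gives a barrier in electronic energy at B3LYP-D3/TZVP in the gas phase (above the reactant as the data set optimised it on its own) that comes to 64.7 kcal/mol. Between the two sides it gives a reaction energy of -28.3 kcal/mol in electronic energy at B3LYP-D3/TZVP in the gas phase (between the molecules of the two sides, each as the data set optimised it on its own). For the way back it gives a reverse barrier of 93.0 kcal/mol in electronic energy at B3LYP-D3/TZVP in the gas phase (above the product as the data set optimised it on its own).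

The verdicts can now be taken item by item. On the new bond to hydrogen: the blind forecast of 1.45 Å for C7-H2 at the transition state came out 0.08 Å too short, which counts as a hit. On the ring bond: the forecast of 2.20 Å for C7-C5 came out 0.13 Å too long, which counts as a hit. On the position of the saddle point: the blind forecast that the transition state would be central holds: the saddle point is central. On the height: the blind forecast of 50.0 kcal/mol for the barrier in electronic energy at B3LYP-D3/TZVP in the gas phase (above the reactant as the data set optimised it on its own) came out 14.7 kcal/mol too low.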